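`C[S:3]Cc1cccc(C(F)(F)F)c1.C[CH2:1][Cl:2]`

S3 carries two carbon groups, a methyl group and a benzylic methylene group, and that methylene group leads to a six-membered benzene ring with a trifluoromethyl group meta to it. C1 is a methylene carbon that carries a methyl group and Cl2. The reaction as drawn is `C[S:3]Cc1cccc(C(F)(F)F)c1.C[CH2:1][Cl:2]>>C[S@@+:3](Cc1cccc(C(F)(F)F)c1)[CH2:1]C.[Cl-:2]`. The step drawn here, read from left to right, is a bimolecular alkylation of a sulfide by an alkyl halide to a sulfonium salt. Two bonds are involved: S3-C1 forms and C1-Cl2 breaks. On the right-hand side S3 has three carbon neighbours and a formal positive charge, while Cl2 stands alone as a chloride anion.

Sulfur was thought to be a soft, moderately good nucleophile. The forecaster reasoned that the trifluoromethyl group would slightly deplete the electron density at S3 and should raise the barrier. The methyl group on C1 should add some hindrance, and chloride should be a middling leaving group. The forecaster reasoned from these features to its estimate of the barrier. The forecaster argued that a weak nucleophile and a change from neutral partners to charged ones should give a product-like transition state. The forecaster expected C1-Cl2 to change earlier than S3-C1 and the transition state to sit late. The path was expected to run in one smooth stage with no hidden intermediate or shoulder.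

Turning to the calculation, unless something else is named, an energy here is an electronic energy at B3LYP-D3(BJ)/ma-def2-SVP (with p functions on hydrogen) in a conductor-like polarizable continuum model of acetonitrile, and a barrier is counted from the complex of the two partners; the geometries were optimised in that medium too. Throughout, by bond order is meant the Wiberg bond order in the IAO basis. The atoms to follow are S3, C1 and Cl2. 23% into the stretch of the path in which the bonds change, the electronic energy at B3LYP-D3(BJ)/ma-def2-SVP (with p functions on hydrogen) in a conductor-like polarizable continuum model of acetonitrile stands at 14.1 kcal/mol above the complex of the two partners; S3-C1 is 2.77 Å long (bond order 0.13), C1-Cl2 is 2.18 Å long (0.70).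

Where does the transition state lie? The transition state comes at 50% of the stretch of the path in which the bonds change. For the height of this point, the calculation gives a barrier in electronic energy above the complex of the two partners at ωB97M-V/def2-TZVP//B3LYP-D3(BJ)/ma-def2-SVP (with p functions on hydrogen) in a conductor-like polarizable continuum model of acetonitrile that comes to 27.6 kcal/mol. The profile itself has a barrier in electronic energy above the complex of the two partners at B3LYP-D3(BJ)/ma-def2-SVP (with p functions on hydrogen) in a conductor-like polarizable continuum model of acetonitrile that comes to 19.0 kcal/mol. The blind forecast of 27.0 kcal/mol for the barrier in electronic energy above the complex of the two partners at B3LYP-D3(BJ)/ma-def2-SVP (with p functions on hydrogen) in a conductor-like polarizable continuum model of acetonitrile lies 8.0 kcal/mol over the calculated value. On the position of the saddle point, the blind forecast that the transition state would be late does not hold: the two forming and breaking bonds have made 51% of their change in bond order at the transition state, on average: by that measure (under 40% early, over 60% late) it is central; where it lies on the way, in per cent of the stretch, is another measure. As to the sequence, the blind forecast that C1-Cl2 would change before S3-C1 along the path has the numbers leaning in its favour: the bond orders on either side of the saddle point put C1-Cl2 ahead, though the lead is not wide enough on every measure for a firm call. The forecast that the path would run in one stage holds: the path runs in one stage.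

Beyond the saddle point, the bonds to read are S3-C1 and C1-Cl2. 77% into the stretch of the path in which the bonds change, the electronic energy at B3LYP-D3(BJ)/ma-def2-SVP (with p functions on hydrogen) in a conductor-like polarizable continuum model of acetonitrile stands at 13.9 kcal/mol above the complex of the two partners; S3-C1 is 2.21 Å long (bond order 0.72), C1-Cl2 is 2.73 Å long (0.12). At 77% of that stretch the path is not yet at its end: the energy there lies 19.3 kcal/mol above the minimum at the product end of the path. The step as a whole has a -5.4 kcal/mol reaction energy in electronic energy between the minima at the two ends of the path at B3LYP-D3(BJ)/ma-def2-SVP (with p functions on hydrogen) in a conductor-like polarizable continuum model of acetonitrile.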